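`CS(=O)(=O)[N:3]=[N+:5]=[N-:2].CO[CH:4]=[CH2:1]`

Student: How high is the barrier of this step, and how far does the number differ from one level of theory to another?

Tutor: Begin with the ring of five reacting atoms at the saddle point, N3, N5, N2, C1 and C4, in the step `CS(=O)(=O)[N:3]=[N+:5]=[N-:2].CO[CH:4]=[CH2:1]>>CO[C@@H:4]1[N:3](S(C)(=O)=O)[N:5]=[N:2][CH2:1]1`. As drawn, from left to right, this step is a 1,3-dipolar cycloaddition of an azide to an alkene. Now read the drawing atom by atom. N3 carries the sulfonyl group and stands at one end of the chain of three nitrogens, N5 stands in the middle, and N2 stands at the other end. C4 carries the methoxy group, and C1 is the methylene end of the alkene. Two bonds form: N3-C4 and N2-C1. C4-C1 drops to a single bond, and so does N3-N5.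

A barrier needs a structure for the saddle point. The saddle point and the minima on both sides were optimised at B3LYP-D3(BJ)/def2-SVP, and every other level here is a single point on those geometries. Two questions are open. How high is the barrier at the geometry's own level? And what do the other levels give on those same structures?

Unless something else is named, an energy here is an electronic energy at B3LYP-D3(BJ)/def2-SVP in the gas phase and a barrier is counted from the separated molecules. The calculation finds an 8.2 kcal/mol barrier in electronic energy above the separated molecules at B3LYP-D3(BJ)/def2-SVP in the gas phase. From one side of the arrow to the other, the step shows a reaction energy of -28.3 kcal/mol in electronic energy between the separate, relaxed molecules of the two sides at B3LYP-D3(BJ)/def2-SVP in the gas phase.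

Now take the next level, a single point on those geometries. How high is the saddle point there? The step has a 13.8 kcal/mol barrier in electronic energy above the separated molecules at M06-2X/6-311+G(d,p)//B3LYP-D3(BJ)/def2-SVP in the gas phase. Across the arrow stands a reaction energy of -32.5 kcal/mol in electronic energy between the separate, relaxed molecules of the two sides at M06-2X/6-311+G(d,p)//B3LYP-D3(BJ)/def2-SVP in the gas phase. From B3LYP-D3(BJ)/def2-SVP to M06-2X/6-311+G(d,p)//B3LYP-D3(BJ)/def2-SVP the barrier, counted from the separated molecules, rises by 5.6 kcal/mol; both barriers are in electronic energy in the gas phase.

One level remains, again a single point on the same structures. What does it give for the two quantities? For the saddle point it gives a 13.0 kcal/mol barrier in electronic energy above the separated molecules at ωB97X-D/6-311+G(d,p)//B3LYP-D3(BJ)/def2-SVP in the gas phase. Across the arrow it gives a reaction energy of -31.8 kcal/mol in electronic energy between the separate, relaxed molecules of the two sides at ωB97X-D/6-311+G(d,p)//B3LYP-D3(BJ)/def2-SVP in the gas phase. From B3LYP-D3(BJ)/def2-SVP to ωB97X-D/6-311+G(d,p)//B3LYP-D3(BJ)/def2-SVP the barrier, counted from the separated molecules, rises by 4.8 kcal/mol; both barriers are in electronic energy in the gas phase.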